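The ring of atoms in which the bonds change belongs to this reaction: `C[N:7]=[N+:4]=[N-:2].c1cc([C:6]#[CH:3])co1>>C[n:7]1[n:4][n:2][c:6](-c2ccoc2)[cH:3]1`. At the saddle point the reacting atoms form a ring of five atoms: N7, N4 and N2 from the one molecule, C6 and C3 from the other. As drawn, from left to right, this step is a 1,3-dipolar cycloaddition of an azide to an alkyne.

Reading the structures, N7 carries the methyl group and N2 is the terminal nitrogen of the chain. C3 is the alkyne carbon that bears the hydrogen, and C6 is the alkyne carbon that bears the furan ring. Two bonds form, N7-C3 and N2-C6. In the product these atoms stand in a closed ring, with the methyl group on N7 and the furan ring on C6.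

The saddle point and the minima on both sides were optimised at B3LYP-D3(BJ)/def2-SVP, and every other level named here is a single point on those geometries. What happens to the barrier of this step when only the level changes? And how high is the barrier at each level? The setting, unless another is named: electronic energy, B3LYP-D3(BJ)/def2-SVP, the gas phase, with a barrier measured from the separated molecules.

Take the basis set of the geometries and change the method: what does PBE0-D3(BJ)/def2-SVP do to the barrier? In the calculation, from B3LYP-D3(BJ)/def2-SVP to PBE0-D3(BJ)/def2-SVP//B3LYP-D3(BJ)/def2-SVP the barrier, counted from the separated molecules, moves by 0.2 kcal/mol: the two values count as about the same; both barriers are in electronic energy in the gas phase.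

Now keep that method and change the basis set: what does PBE0-D3(BJ)/def2-TZVP do? Here, from B3LYP-D3(BJ)/def2-SVP to PBE0-D3(BJ)/def2-TZVP//B3LYP-D3(BJ)/def2-SVP the barrier, counted from the separated molecules, rises by 3.0 kcal/mol; both barriers are in electronic energy in the gas phase.

The remaining level brings another method and another basis set: what does M06-2X/6-31G(d) do? For this saddle point, from B3LYP-D3(BJ)/def2-SVP to M06-2X/6-31G(d)//B3LYP-D3(BJ)/def2-SVP the barrier, counted from the separated molecules, rises by 3.6 kcal/mol; both barriers are in electronic energy in the gas phase.

So much for the shifts; how high is the barrier itself, level by level? The calculation gives a barrier that comes to 13.9 kcal/mol above the separated molecules, in electronic energy at B3LYP-D3(BJ)/def2-SVP in the gas phase. Next comes a barrier that comes to 13.7 kcal/mol above the separated molecules, in electronic energy at PBE0-D3(BJ)/def2-SVP//B3LYP-D3(BJ)/def2-SVP in the gas phase. Then comes a barrier that comes to 16.9 kcal/mol above the separated molecules, in electronic energy at PBE0-D3(BJ)/def2-TZVP//B3LYP-D3(BJ)/def2-SVP in the gas phase. The last value is a barrier that comes to 17.5 kcal/mol above the separated molecules, in electronic energy at M06-2X/6-31G(d)//B3LYP-D3(BJ)/def2-SVP in the gas phase.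

One question remains: what energy separates the two ends of the step? The starting value is a reaction energy of -75.2 kcal/mol between the separate, relaxed molecules of the two sides, in electronic energy at B3LYP-D3(BJ)/def2-SVP in the gas phase. Beside it stands a reaction energy of -84.9 kcal/mol between the separate, relaxed molecules of the two sides, in electronic energy at PBE0-D3(BJ)/def2-SVP//B3LYP-D3(BJ)/def2-SVP in the gas phase. The next value is a reaction energy of -78.6 kcal/mol between the separate, relaxed molecules of the two sides, in electronic energy at PBE0-D3(BJ)/def2-TZVP//B3LYP-D3(BJ)/def2-SVP in the gas phase. The series closes with a reaction energy of -80.5 kcal/mol between the separate, relaxed molecules of the two sides, in electronic energy at M06-2X/6-31G(d)//B3LYP-D3(BJ)/def2-SVP in the gas phase. Outside that comparison, ωB97M-V/def2-TZVP, which benchmarks usually find more accurate, gives this step a barrier of 19.4 kcal/mol and a reaction energy of -75.6 kcal/mol on the same geometries.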